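Start with what sits on the reacting atoms in `CS/[CH:7]=[CH:9]/[CH:4]=[CH2:6].Fc1cccc([CH:2]=[O:5])c1>>CS[C@H:7]1[CH:9]=[CH:4][CH2:6][O:5][C@H:2]1c1cccc(F)c1`. The diene `[CH2:6]=[CH:4]/[CH:9]=[CH:7]/SC` carries a methylthio group on C7, a terminal carbon of its chain, while the opposite terminal carbon, C6, is a bare methylene group. The aldehyde `[O:5]=[CH:2]c1cccc(F)c1` has its carbonyl carbon C2 bonded to a benzene ring with a fluorine at the meta position, and its carbonyl oxygen is O5. The neighbour of C7 along the chain is C9, and C9 is joined to C4, which is joined to C6.

What happens to these atoms? The new bonds are C7-C2 and C6-O5, and two bonds form in every member. C9-C4 rises to a double bond. C7-C9 drops to a single bond, C4-C6 drops to a single bond, and C2-O5 drops to a single bond. The product `CS[C@H:7]1[CH:9]=[CH:4][CH2:6][O:5][C@H:2]1c1cccc(F)c1` holds a ring of six atoms: C7, C9, C4, C6, O5 and C2. At the transition state of each member the reacting atoms likewise form a ring of six atoms.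

What differs from member to member? Only the group on C7, the very carbon that takes the new bond to C2. The aldehyde stays the same throughout. Beside the methylthio diene stand the fluoro diene `[CH2:6]=[CH:4]/[CH:9]=[CH:7]/F`, the methyl diene `[CH2:6]=[CH:4]/[CH:9]=[CH:7]/C` and the acetyl diene `[CH2:6]=[CH:4]/[CH:9]=[CH:7]/C(C)=O`. As drawn, the members fall into two pairs. In the methylthio and fluoro members, C7 is bonded to an atom other than carbon: sulfur in the first, fluorine in the second. In the methyl and acetyl members, C7 is bonded to carbon, and in the acetyl member that carbon bears a carbonyl oxygen. In each product the group on C7 and the fluorinated ring stand on neighbouring ring atoms, C7 and C2.

What would one look for from the structures alone? The aldehyde would be the electron-poor partner, and the diene would supply the electrons. The forecaster reasoned that the barrier should fall with a group on C7 that raised the energy of the diene, and that it should rise with a group that pulled electrons away. The forecaster judged that the methylthio member would have the lowest barrier, since a sulfur lone pair could conjugate with the diene. The methyl group was thought to be a mild donor, so the methyl member should come next. The forecaster argued that fluorine would make C7 a poorer nucleophile, so the fluoro member should sit above the methyl member. The forecaster expected that the acetyl group would draw electrons out of the diene, and it reasoned that the acetyl member would have the highest barrier.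

How high, then, are the barriers? The setting, unless another is named: electronic energy, ωB97M-V/def2-TZVP//B3LYP-D3(BJ)/def2-SVP, the gas phase, with a barrier measured from the separated molecules. The members are compared by their endo transition states, and the exo ones are left out. As for the four members, the blind forecast that the barriers would rise in the order the methylthio member, the methyl member, the fluoro member and the acetyl member does not hold: in rising order of the barrier in electronic energy above the separated molecules at ωB97M-V/def2-TZVP//B3LYP-D3(BJ)/def2-SVP in the gas phase: the acetyl member, 23.5 kcal/mol, and the methylthio member, 24.2 kcal/mol, about the same; the fluoro member, 25.3 kcal/mol, and the methyl member, 25.3 kcal/mol, about the same. The spread across the series comes to a range of 1.8 kcal/mol between the lowest and the highest value of the barrier in electronic energy above the separated molecules at ωB97M-V/def2-TZVP//B3LYP-D3(BJ)/def2-SVP in the gas phase in the series. Beside it stands a range of 2.9 kcal/mol between the lowest and the highest value of the barrier in electronic energy above the separated molecules at B3LYP-D3(BJ)/def2-SVP in the gas phase in the series.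

Does the balance between the two sides of the reaction change from member to member? In rising order of the reaction energy in electronic energy between the separate, relaxed molecules of the two sides at ωB97M-V/def2-TZVP//B3LYP-D3(BJ)/def2-SVP in the gas phase: the fluoro member, -24.1 kcal/mol, and the methylthio member, -23.9 kcal/mol, and the methyl member, -23.5 kcal/mol, about the same; the acetyl member, -20.5 kcal/mol.

The next questions concern bonds and charges at the saddle point. Charges are IAO charges and bond orders are Wiberg bond orders in the IAO basis, at B3LYP-D3(BJ)/def2-SVP. Where on the path does that point sit? The transition state is central in all four members.

How long are the new bonds there? Start with the new bond to oxygen: in rising order of the length of C6-O5 at the transition state: the methylthio member, 1.79 Å; the acetyl member, 1.83 Å; the methyl member, 1.91 Å, and the fluoro member, 1.94 Å, about the same. The other new bond stands at C7-C2 at 2.31 Å at the transition state of the methylthio member and C7-C2 at 2.22 Å at the transition state of the acetyl member. Next come C7-C2 at 2.12 Å at the transition state of the methyl member and C7-C2 at 2.09 Å at the transition state of the fluoro member.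

Does the barrier go along with the C7-C2 distance at the transition state?

Among the four members, in every pair that differs in both, the lower barrier in electronic energy above the separated molecules at ωB97M-V/def2-TZVP//B3LYP-D3(BJ)/def2-SVP in the gas phase goes with the longer C7-C2 distance at the transition state.

The two new bonds can also be compared inside a single member. C6-O5 is further along than C7-C2 at the transition state of the methylthio member. Turning to two further members, at the transition state of the methyl member, C6-O5 and C7-C2 are about equally far along, and at the transition state of the fluoro member, C6-O5 and C7-C2 are about equally far along.

What remains is the charge on the reacting atoms. The carbonyl oxygen comes with O5 with a charge of -0.38 e at the transition state of the methylthio member and O5 with a charge of -0.40 e at the transition state of the acetyl member. Beside these stand O5 with a charge of -0.43 e at the transition state of the methyl member and O5 with a charge of -0.43 e at the transition state of the fluoro member. At the carbonyl carbon, in rising order of the charge on C2 at the transition state: the methylthio member, 0.12 e, and the fluoro member, 0.14 e, and the methyl member, 0.14 e, about the same; the acetyl member, 0.17 e. At the carbon that bears the varied group, in rising order of the charge on C7 at the transition state: the methylthio member, -0.28 e; the acetyl member, -0.22 e; the methyl member, -0.12 e; the fluoro member, 0.14 e.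

Does the barrier go along with the charge on C7 at the transition state?

Among the four members, in every pair that differs in both, the lower barrier in electronic energy above the separated molecules at ωB97M-V/def2-TZVP//B3LYP-D3(BJ)/def2-SVP in the gas phase goes with the more negative charge on C7 at the transition state.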